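I start with what is drawn. The reaction is `CC(C)[N:8]=[N+:5]=[N-:4].C/[CH:3]=[CH:2]/C=O>>CC(C)[N:8]1[N:5]=[N:4][C@@H:3](C)[C@@H:2]1C=O`. C2 carries the aldehyde group and C3 carries a methyl group. N8 carries the isopropyl group. Two bonds form, N8-C2 and N4-C3, and a ring of five atoms closes. N8-N5 drops to a single bond, and so does C2-C3.

Now the one change. The second azide is `Clc1ccccc1[N:8]=[N+:5]=[N-:4]`, with the same partner. The 2-chlorophenyl group replaces the isopropyl group on N8. So the change sits directly on an atom that takes a new bond. The chlorine stands on the ring carbon next to the one bonded to N8.

What should that do? The forecaster reasoned that the main interaction would run from the filled orbital of the azide into the empty orbital of the enal. It expected the isopropyl group to raise that filled orbital. It reasoned that nothing would have to be broken when this azide bends. The forecaster expected the opposite on both counts for the 2-chlorophenyl group. It reasoned that conjugation between ring and azide would be partly lost on bending. It expected the chlorine to pull density away and weaken the donor orbital. It also expected that chlorine to hinder N8 on its approach to C2. The forecaster concluded that the isopropyl member should have the lower barrier, and it guessed a size for the gap.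

I need energies now, and here the level is ωB97M-V/def2-TZVP//B3LYP-D3(BJ)/def2-SVP in the gas phase, energies are told in electronic energy and a barrier is measured from the separated molecules, save where something else is named. The blind forecast that the isopropyl member would have the lower barrier does not hold: the barrier in electronic energy above the separated molecules at ωB97M-V/def2-TZVP//B3LYP-D3(BJ)/def2-SVP in the gas phase for the isopropyl member, 19.2 kcal/mol, is higher than that for the 2-chlorophenyl member, 17.8 kcal/mol. As to the size of the gap, the blind forecast of 2.5 kcal/mol for the gap by which the isopropyl member would lie below the other, both barriers taken in electronic energy above the separated molecules at ωB97M-V/def2-TZVP//B3LYP-D3(BJ)/def2-SVP in the gas phase, came out 3.9 kcal/mol too large. For the step from one group to the other, the barrier in electronic energy above the separated molecules at ωB97M-V/def2-TZVP//B3LYP-D3(BJ)/def2-SVP in the gas phase of the 2-chlorophenyl member lies 1.4 kcal/mol below that of the isopropyl member.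

I move to the transition states. For how far the bonds have come, bond orders are Wiberg bond orders in the IAO basis, at B3LYP-D3(BJ)/def2-SVP. The group stands on N8. The bond to ask about is N8-C2. The two members are about the same in the N8-C2 distance, the mean share of their change in bond order that the two forming bonds have made and the synchronicity, all at the transition state.

I put the two forming bonds side by side in each structure. N8-C2 at the transition state of the isopropyl member, 2.13 Å, is longer than N4-C3, 2.04 Å. N4-C3 at the transition state of the 2-chlorophenyl member, 2.00 Å, is shorter than N8-C2, 2.15 Å.

N4 is the far end of the azide, two bonds away from N8. I compare its new bond across the pair. N4-C3 at the transition state of the 2-chlorophenyl member, 2.00 Å, is shorter than that bond at the transition state of the isopropyl member, 2.04 Å.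

Where on the path do these structures sit? The transition state is early in both members.

Now the end of the step. The reaction energy in electronic energy between the separate, relaxed molecules of the two sides at ωB97M-V/def2-TZVP//B3LYP-D3(BJ)/def2-SVP in the gas phase for the isopropyl member, -27.4 kcal/mol, and that for the 2-chlorophenyl member, -27.7 kcal/mol, are about the same.

One check remains, the geometry's own level. The barrier in electronic energy above the separated molecules at B3LYP-D3(BJ)/def2-SVP in the gas phase for the isopropyl member, 12.8 kcal/mol, and that for the 2-chlorophenyl member, 12.4 kcal/mol, are about the same.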